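`C[C:7](=[CH2:1])[N-:9][N+:6]#[C:3]c1cccnc1`

Which bonds have to be made and broken here, and what becomes of C3-C1, C7-C1, N9-C7 and C3-N6? You can read all of that off the drawing: `C[C:7](=[CH2:1])[N-:9][N+:6]#[C:3]c1cccnc1>>C[C:7]1=[N:9][N:6]=[C:3](c2cccnc2)[CH2:1]1`. As drawn, from left to right, this step is a 1,5-electrocyclisation of an N-vinyl nitrile imine. What do you have on the left? An open chain with two formal charges: N9 carries the minus and N6 carries the plus. N9 is joined to C7 on one side and to N6 on the other, and N6 is joined to C3 by a triple bond. C7 carries a methyl group and a double bond to C1, a methylene end. C3, at the other end of the chain, carries a pyridine ring, attached through the carbon next but one to the ring nitrogen. And on the right? A neutral five-membered ring with two nitrogens side by side. Now the bonds. C3-C1 forms, and it is the one new bond: it closes the ring. No bond breaks. C7-C1 drops to a single bond, and N9-C7 rises to a double bond. C3-N6 is drawn triple on the left and double on the right. C1 is now a ring carbon between C3 and C7. Both levels are run on one set of geometries, from B3LYP-D3(BJ)/def2-SVP; each reaction energy is taken between the reactant and the product, each at its lowest located minimum; all energies are electronic energies in the gas phase. This step's reaction energy is -41.1 kcal/mol at B3LYP-D3(BJ)/def2-SVP and -53.0 kcal/mol at ωB97M-V/def2-TZVP, a shift of -11.9 kcal/mol. Over 133 counted steps of this class, the shift has a median of -11.2 kcal/mol, eight of ten from -12.4 kcal/mol to -10.3 kcal/mol; among those counted, this step lies inside that span. As to a further step of the class, the estimate of the reaction energy at ωB97M-V/def2-TZVP is the value at B3LYP-D3(BJ)/def2-SVP less 11.2 kcal/mol; the margin is 1.2 kcal/mol (how far the span above reaches from its median); the margin tells how well the one level can stand in for the other in this class, not how accurate either is. Worked on this step, -41.1 kcal/mol less 11.2 kcal/mol makes -52.3 kcal/mol, where ωB97M-V/def2-TZVP gives -53.0 kcal/mol, 0.7 kcal/mol away, inside the margin.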